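`[N-:2]=[N+:6]=[O:1].COC[CH:3]=[CH2:5]>>COC[C@@H:3]1[O:1][N:6]=[N:2][CH2:5]1`

`[N-:2]=[N+:6]=[O:1].C1CC1[CH:3]=[CH2:5]>>C1CC1[C@@H:3]1[O:1][N:6]=[N:2][CH2:5]1`

The two reactions drawn here belong to one class: read from left to right, each is a 1,3-dipolar cycloaddition of nitrous oxide to an alkene.

In both reactions the same molecule adds to the alkene: nitrous oxide, a chain of three atoms, N2, N6 and O1, with a formal minus charge on N2 and a formal plus charge on N6. In both, the alkene has a carbon-carbon double bond, C3-C5, with C5 a methylene end and C3 carrying one group. Two new bonds form, O1-C3 and N2-C5, while C3-C5 drops to a single bond and O1-N6 drops to a single bond. The one group changed sits directly on C3, an atom of a new bond: the methoxymethyl member carries a methoxymethyl group there, joined through its methylene carbon, and the cyclopropyl member carries a three-membered carbon ring, joined through one ring carbon. Each product is a five-membered ring, closed through O1, N6, N2, C5 and C3, with that group still on C3.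

Gaps of 1.0 kcal/mol or less are left uncalled; the kind of energy and the medium stay the same throughout: electronic energy, in the gas phase; the zero of both barriers is the separated molecules; the energies at both levels rest on the geometries optimised at B3LYP-D3(BJ)/def2-SVP.

At B3LYP/def2-SVP the calculation gives 28.0 kcal/mol for the methoxymethyl member and 26.8 kcal/mol for the cyclopropyl member; between the two lies a gap of 1.2 kcal/mol, the cyclopropyl member being the lower.

The methoxymethyl member's barrier stands at 23.2 kcal/mol and the cyclopropyl member's at 22.4 kcal/mol at B3LYP-D3(BJ)/def2-SVP; with 0.8 kcal/mol between the two, the barriers are too close to call.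

The methoxymethyl member's barrier moves by -4.8 kcal/mol from B3LYP/def2-SVP to B3LYP-D3(BJ)/def2-SVP, the cyclopropyl member's by -4.4 kcal/mol; the gap, the cyclopropyl member's barrier less the methoxymethyl member's, goes from -1.2 kcal/mol to -0.8 kcal/mol: a move of 0.4 kcal/mol.

With 107 pairs of 124 reactions of this class counted, a single barrier moves by a median of 5.6 kcal/mol, the gap of a pair by a median of 0.3 kcal/mol, signs left aside; eight of ten gaps keep within 0.8 kcal/mol; where the gap is called at B3LYP/def2-SVP, in 55 pairs, the order holds at B3LYP-D3(BJ)/def2-SVP in 50, turns in none and is too close to call in 5; this pair is one of those counted.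

When a further pair of the class is taken up, the estimate of the gap at B3LYP-D3(BJ)/def2-SVP is the gap at B3LYP/def2-SVP, to within 0.8 kcal/mol in eight cases of ten; the barriers themselves move at least twice as far: 5.6 kcal/mol in the median against 0.3 kcal/mol; what is counted is how the change of level carries through a pair, not the error of either level.

This pair's gap moves by 0.4 kcal/mol, within the 0.8 kcal/mol that eight of ten keep; the cyclopropyl member has the lower barrier at B3LYP/def2-SVP; at B3LYP-D3(BJ)/def2-SVP the two are too close to call.

How often such an estimate holds was counted on some computed cases of the class; for further cases it may hold less often.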